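Look first at the groups on the reacting atoms in `O=C1CC[N+:9](=[CH2:6])[N-:7]1.c1csc([C:8]#[CH:1])c1>>O=C1CC[N:9]2[CH2:6][CH:1]=[C:8](c3cccs3)[N:7]12`. The step drawn here, read from left to right, is a 1,3-dipolar cycloaddition of an azomethine imine to an alkyne. What sits at each labelled atom on the left? C6 is a methylene end, with two hydrogens, doubly bonded to N9. N9 carries the positive charge and stands in a five-membered ring, bonded there to a ring methylene and to N7. N7 carries the negative charge, and its other neighbour is the carbon of a carbonyl group. Now you turn to the partner, a terminal alkyne. C1 holds one hydrogen; C8 holds a thiophene ring, joined through the ring carbon next to sulfur. And the right-hand side? You see one neutral molecule with two fused five-membered rings, which share the bond between the two nitrogens. Which bonds are new? C6-C1 forms, and N7-C8 forms. Is any bond gone? None is lost outright, but C6-N9 drops to a single bond, and C1-C8, a triple bond on the left, is drawn double on the right. Where does the thiophene ring stand in the product? It stands on C8, which is bonded to N7 in the new ring. By reaction energy is meant the difference between the separate, relaxed molecules of the two sides; both levels are run on one set of geometries, from B3LYP-D3(BJ)/def2-SVP; the comparison is of electronic energies in the gas phase. For this step the calculation gives a reaction energy of -60.3 kcal/mol at B3LYP-D3(BJ)/def2-SVP and of -50.1 kcal/mol at B3LYP-D3(BJ)/def2-TZVP; the shift is +10.2 kcal/mol. Over 448 counted steps of this class, the shift has its median at +9.2 kcal/mol; +8.2 kcal/mol to +10.2 kcal/mol holds eight of ten; this step, one of those counted, lies at the upper end of that span. Given a further step of the class, the reaction energy at B3LYP-D3(BJ)/def2-TZVP is estimated as the one at B3LYP-D3(BJ)/def2-SVP plus 9.2 kcal/mol, usually to within 1.0 kcal/mol (how far that span reaches from its median); it is the shift's spread that the margin measures: how near either level comes to the true value is another matter. Applied to this step, the rule turns -60.3 kcal/mol into -51.1 kcal/mol (plus 9.2 kcal/mol); the value computed at B3LYP-D3(BJ)/def2-TZVP is -50.1 kcal/mol; the difference, 1.0 kcal/mol, is inside the margin; the rule aside, 10.2 kcal/mol separates the value at B3LYP-D3(BJ)/def2-SVP from the value at B3LYP-D3(BJ)/def2-TZVP.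

How often such an estimate holds was counted on some computed cases of the class; for further cases it may hold less often.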